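What happens to the four-membered ring of this molecule when it comes apart, and what barrier does it have to pass?

Start with the groups on the atoms that react, as the drawing has them: `O=[C:3]1[CH2:8][C@:1](c2ccccc2F)(C(F)(F)F)[O:9]1>>O=[C:3]=[O:9].Fc1ccccc1[C:1](C(F)(F)F)=[CH2:8]`. The step drawn here, read from left to right, is a loss of carbon dioxide from a beta-lactone ([2+2] cycloreversion to an alkene).

C1 carries a trifluoromethyl group and a phenyl ring with a fluorine on the carbon next to the point of attachment. With its two ring neighbours, C8 and O9, that makes four different substituents on C1, and the drawing marks it as a stereocentre. C8 is a methylene group: two hydrogens, plus its bonds to C1 and C3. C3 is a carbonyl carbon, with a double bond to an oxygen outside the ring. O9 is the ring oxygen, and it links C3 to C1. Read in order, C1, C8, C3 and O9 make up the four-membered ring.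

Now the changes. C8-C3 breaks, and C1-O9 breaks: these are opposite sides of the ring. The other two sides, C8-C1 and O9-C3, each rise to a double bond. No bond to the trifluoromethyl group, the phenyl ring or its fluorine changes.

Two molecules come out of one. C3 now bears two double bonds to oxygen, the one it already had and the new one to O9, and this is the carbon dioxide. In the alkene, C1 keeps the trifluoromethyl group and the fluorinated phenyl ring and has a new double bond to C8, now a methylene end. C1 is a stereocentre no longer.

In this class one molecule passes through the saddle point; level, geometries and harmonic frequencies: B3LYP-D3(BJ)/def2-SVP, gas phase; both barriers count from the reactant at its lowest located minimum. The energy that vibrations keep at absolute zero, the zero-point energy, differs between starting point and saddle point: that difference is added. 38.8 kcal/mol in electronic energy, 36.7 kcal/mol with zero-point energy: a correction of -2.1 kcal/mol. 170 reactions of the class are counted: their median correction is -2.4 kcal/mol, and four of five run from -2.8 kcal/mol to -2.0 kcal/mol. For a further reaction of the class: its electronic barrier less 2.4 kcal/mol, margin 0.4 kcal/mol: enough in at least four of five counted reactions. Here: 36.4 kcal/mol with the median correction, 36.7 kcal/mol by the calculation: 0.3 kcal/mol apart, inside the margin. B3LYP-D3(BJ)/def2-SVP puts this step's electronic barrier too low: on the same geometries ωB97M-V/def2-TZVP gives 47.3 kcal/mol.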